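`CC(C)/[CH:4]=[S+:8]/[O-:3].FC(F)(F)[CH:7]=[CH2:5]>>CC(C)[C@@H:4]1[S:8][O:3][C@@H:7](C(F)(F)F)[CH2:5]1`

`CC(C)/[CH:4]=[S+:8]/[O-:3].O=C[CH:7]=[CH2:5]>>CC(C)[C@H:4]1[S:8][O:3][C@H:7](C=O)[CH2:5]1`

The two reactions drawn here belong to one class: read from left to right, each is a 1,3-dipolar cycloaddition of a sulfine (a thiocarbonyl oxide) to an alkene.

In both the trifluoromethyl member and the formyl member, the dipole is one and the same sulfine: C4 carries an isopropyl group and one hydrogen and is double-bonded to S8, and S8 carries O3, with a formal positive charge on S8 and a formal negative charge on O3. Each alkene has a methylene end, C5, double-bonded to C7, which carries one hydrogen and one further group. The bonds that form are also shared: C4-C5 closes between the sulfine carbon and the methylene end, and O3-C7 closes between the sulfine oxygen and the substituted alkene carbon. As drawn, no bond breaks: C4-S8 drops to a single bond and C5-C7 drops to a single bond. The one change lies in the group on C7: the trifluoromethyl member has a carbon bearing three fluorines there, and the formyl member an aldehyde carbon bearing a double-bonded oxygen and a hydrogen. That group sits directly on a reacting atom, the one that acquires the new bond to O3. Each product is a neutral five-membered ring of C4, S8, O3, C7 and C5, with the isopropyl group on C4 and the varied group, intact, on C7.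

Every barrier below is an electronic energy in the gas phase; gaps of 1.0 kcal/mol or less are left uncalled; each structure is the one optimised at B3LYP-D3(BJ)/def2-SVP, whatever the level of its energy; both members' barriers are counted from the separated molecules.

At B3LYP-D3(BJ)/def2-SVP one finds a barrier of 7.9 kcal/mol for the trifluoromethyl member and of 4.6 kcal/mol for the formyl member; the gap is 3.3 kcal/mol, and the lower barrier is the formyl member's.

The trifluoromethyl member's barrier stands at 19.5 kcal/mol and the formyl member's at 16.9 kcal/mol at ωB97M-V/def2-TZVP: the formyl member has the lower barrier, by 2.6 kcal/mol.

With the change of level the trifluoromethyl member's barrier moves by +11.6 kcal/mol and the formyl member's by +12.3 kcal/mol; the gap, the formyl member's barrier less the trifluoromethyl member's, goes from -3.3 kcal/mol to -2.6 kcal/mol: a move of 0.7 kcal/mol.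

Across 436 counted pairs of 356 reactions in this class, a gap moves by 0.7 kcal/mol in the median where a barrier moves by 11.6 kcal/mol (sizes alone), and by 1.1 kcal/mol or less in eight pairs of ten; the order that is called at B3LYP-D3(BJ)/def2-SVP, in 297 pairs, stands at ωB97M-V/def2-TZVP in 249, is turned round in none and is too close to call in 48; this pair is one of those counted.

With a further pair of the class in view, what the gap is at B3LYP-D3(BJ)/def2-SVP serves as the estimate at ωB97M-V/def2-TZVP, and eight of ten stay within 1.1 kcal/mol of that; a single barrier is another matter: its median move, 11.6 kcal/mol, is at least twice the gap's, 0.7 kcal/mol; how true either level is lies outside these numbers.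

Here the gap moves by 0.7 kcal/mol, which is within the allowance of 1.1 kcal/mol; the pair's order holds: the formyl member has the lower barrier at B3LYP-D3(BJ)/def2-SVP and at ωB97M-V/def2-TZVP.

How often such an estimate holds was counted on some computed cases of the class; for further cases it may hold less often.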